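The bonds to make in `C[N-:6][N+:8]#[C:5]C(F)(F)F.CS[C:7]#[CH:3]>>CS[c:7]1[c:5](C(F)(F)F)[n:8][n:6](C)[cH:3]1` are C5-C7 and N6-C3, and no pair of atoms has to come apart.

As drawn, from left to right, this step is a 1,3-dipolar cycloaddition of a nitrile imine to an alkyne.

What does the first molecule bring? It brings a chain of three reacting atoms: C5, N8 and N6. N8 stands in the middle with a formal positive charge and a triple bond to C5. N6 bears the formal negative charge and a methyl group, and C5 bears a trifluoromethyl group.

What does the second molecule bring? It is a terminal alkyne, with C7 and C3 joined by a triple bond. C7 bears a methylthio group, and C3 bears the terminal hydrogen.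

Which end meets which? The two substituted carbons, C5 and C7, end up as neighbours, and the methyl-bearing N6 ends up beside the hydrogen-bearing C3.

What stands on the product side? It is one neutral molecule, a pyrazole: a five-membered ring running N6, N8, C5, C7, C3 and back to N6. C5-N8 and C7-C3, each drawn triple in the reactants, are ring bonds here.

Reaction energies are differences between the separate, relaxed molecules of the two sides; the geometries come from B3LYP-D3(BJ)/def2-SVP and stay the same at both levels; electronic energies in the gas phase are used throughout.

From B3LYP-D3(BJ)/def2-SVP to B3LYP-D3(BJ)/def2-TZVP this step's reaction energy goes from -114.5 kcal/mol to -104.7 kcal/mol: a shift of +9.8 kcal/mol.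

For this class (384 counted steps), shifts run from +7.9 kcal/mol to +10.2 kcal/mol in eight cases of ten, with a median of +8.7 kcal/mol; this step, one of those counted, lies inside that span.

With a further step of this class in hand, the class's rule gives its reaction energy at B3LYP-D3(BJ)/def2-TZVP as the one at B3LYP-D3(BJ)/def2-SVP plus 8.7 kcal/mol, give or take 1.5 kcal/mol (how far the span above reaches from its median); the margin is on the shift between the two levels alone, not on how accurate either level is.

Applied to this step, the rule turns -114.5 kcal/mol into -105.8 kcal/mol (plus 8.7 kcal/mol), against -104.7 kcal/mol at B3LYP-D3(BJ)/def2-TZVP, 1.1 kcal/mol away, inside the margin.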